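Before asking for any number, read the structures as drawn: `C[N+:3](=[CH2:6])[N-:2]C(=O)C(F)(F)F.CO[C:5](C)=[CH2:7]>>CO[C@@:5]1(C)[N:2](C(=O)C(F)(F)F)[N:3](C)[CH2:6][CH2:7]1`. That is the methoxy member. The ethyl member has `[CH2:7]=[C:5](C)CC` as its alkene. In both, the dipole carries a trifluoroacetyl group on N2 and a methyl group on N3, and C6 is a methylene end joined to N3. On the alkene, C7 is a bare methylene end, while C5 carries a methyl group and the group that varies. Two bonds form, C6-C7 and N2-C5. The change therefore sits directly on an atom that gains a bond.

What would one expect from these structures alone? The forecaster reasoned that the trifluoroacetyl group would pull electron density out of the dipole and leave C6 as its most electron-poor end. It expected the lone pair of the methoxy oxygen to raise the alkene's highest occupied orbital and to concentrate nucleophilic character on C7. The forecaster thought that the same oxygen would stabilize positive charge on C5 as C6-C7 formed. An ethyl group was thought to offer only weak donation. The forecaster expected the methoxy member to have the lower barrier and to lie below the other by a definite gap.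

Unless the sentence names something else, read every energy as electronic energy at ωB97M-V/def2-TZVP on geometries from B3LYP-D3(BJ)/def2-SVP in the gas phase and every barrier as measured from the separated molecules. Each member's transition state is the exo one; the endo paths are not compared here. Endo and exo go by the alkene's methyl group here, and not by the group that is varied. The blind forecast that the methoxy member would have the lower barrier holds: the barrier in electronic energy above the separated molecules at ωB97M-V/def2-TZVP//B3LYP-D3(BJ)/def2-SVP in the gas phase for the methoxy member, 7.4 kcal/mol, is lower than that for the ethyl member, 10.7 kcal/mol. On the size of the gap, the blind forecast of 5.0 kcal/mol for the gap by which the methoxy member would lie below the other, both barriers taken in electronic energy above the separated molecules at ωB97M-V/def2-TZVP//B3LYP-D3(BJ)/def2-SVP in the gas phase, came out 1.7 kcal/mol too large, which counts as a hit. Set side by side, the barrier in electronic energy above the separated molecules at ωB97M-V/def2-TZVP//B3LYP-D3(BJ)/def2-SVP in the gas phase of the ethyl member lies 3.3 kcal/mol above that of the methoxy member. Does the gap hang on the method? The barrier in electronic energy above the separated molecules at B3LYP-D3(BJ)/def2-SVP in the gas phase for the ethyl member, 3.6 kcal/mol, is higher than that for the methoxy member, 0.5 kcal/mol.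

A barrier alone says nothing about how each transition state is built, so the bonds have to be taken one at a time. How far has N2-C5, the bond that ends on the varied atom, come? Bond orders are Wiberg bond orders in the IAO basis and charges are IAO charges, at B3LYP-D3(BJ)/def2-SVP. The share of its change in bond order that N2-C5 has made at the transition state of the ethyl member, 19%, is larger than that at the transition state of the methoxy member, 11%. And how does that bond stand against C6-C7 within each member? At the transition state of the methoxy member, N2-C5 is less advanced than C6-C7, and at the transition state of the ethyl member, C6-C7 is further along than N2-C5. The two members are about the same in the share of its change in bond order that C6-C7 has made and the charge on C6, all at the transition state. Where on the path do these structures lie? The transition state is early in both members.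

Where does each member end up? The reaction energy in electronic energy between the separate, relaxed molecules of the two sides at ωB97M-V/def2-TZVP//B3LYP-D3(BJ)/def2-SVP in the gas phase for the ethyl member, -46.5 kcal/mol, is lower than that for the methoxy member, -40.6 kcal/mol.

That leaves the charges, which a sceptic wants atom by atom. What do the two alkene carbons carry? The charge on C5 at the transition state of the ethyl member, 0.12 e, is more negative than that at the transition state of the methoxy member, 0.30 e, and the charge on C7 at the transition state of the methoxy member, -0.35 e, is more negative than that at the transition state of the ethyl member, -0.32 e. The partner of C5 in the new bond is N2. The charge on N2 at the transition state of the ethyl member, -0.36 e, is more positive than that at the transition state of the methoxy member, -0.41 e. Does the charge on N2 at the transition state go along with the barrier here? In this pair the lower barrier in electronic energy above the separated molecules at ωB97M-V/def2-TZVP//B3LYP-D3(BJ)/def2-SVP in the gas phase goes with the more negative charge on N2 at the transition state.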